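`F[B-:2](F)([CH2:3][CH:5]=[CH2:8])[N+:9](C1CCC1)=[CH2:1]>>F[B:2](F)[N:9](C1CCC1)[CH2:1][CH2:8][CH:5]=[CH2:3]`

`COC(=O)C[N+:9]([B-:2](F)(F)[CH2:3][CH:5]=[CH2:8])=[CH2:1]>>COC(=O)C[N:9]([B:2](F)F)[CH2:1][CH2:8][CH:5]=[CH2:3]`

The two reactions drawn here belong to one class: read from left to right, each is a transfer of the allyl group from boron to the imine carbon within the adduct of an allylborane with an imine, over a ring of six, giving an aminoborane.

Both reactions share one reacting framework. In each reactant, B2 carries two fluorine atoms and an allyl chain bound through C3, with C5 as its middle carbon and C8 as its terminal methylene carbon. B2 is also bonded to N9, and N9 is doubly bonded to the methylene carbon C1; B2 bears a formal negative charge and N9 a formal positive charge. In the same step, the new bond C8-C1 forms and C3-B2 breaks. C8-C5 drops to a single bond, C5-C3 rises to a double bond and N9-C1 drops to a single bond. The one group that is changed stands on N9. The cyclobutyl member has a ring of four carbons joined to N9 through one ring carbon; the (methoxycarbonyl)methyl member has a methylene carbon there that bears a methoxycarbonyl group. N9 takes part in neither the bond that forms nor the bond that breaks, and it is bonded directly to C1, one end of the new bond, and to B2, one end of the broken bond. Each product is a neutral aminoborane in which N9 carries its group, B2 with the two fluorine atoms, and C1, which is joined through C8 to a terminal double bond between C5 and C3.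

For either member a barrier is the height above the reactant at its lowest located minimum; all barriers here come from one level, B3LYP-D3(BJ)/def2-SVP, in the gas phase; the geometries come from B3LYP-D3(BJ)/def2-SVP for both kinds of energy, the harmonic frequencies from the same level; which barrier is the lower is said only for gaps over 1.0 kcal/mol; a zero-point-corrected energy holds the electronic energy and the zero-point energy of the harmonic vibrations. The members are compared by their boat transition states, and the chair ones are left out.

In electronic energy one finds a barrier of 13.7 kcal/mol for the cyclobutyl member and of 10.6 kcal/mol for the (methoxycarbonyl)methyl member; the (methoxycarbonyl)methyl member's is the lower by 3.1 kcal/mol.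

The cyclobutyl member's barrier stands at 13.9 kcal/mol and the (methoxycarbonyl)methyl member's at 10.8 kcal/mol in the zero-point-corrected energy, a gap of 3.1 kcal/mol with the (methoxycarbonyl)methyl member as the lower.

The change from electronic energy to the zero-point-corrected energy moves the cyclobutyl member's barrier by +0.2 kcal/mol and the (methoxycarbonyl)methyl member's by +0.2 kcal/mol: taken as the (methoxycarbonyl)methyl member's barrier less the cyclobutyl member's, the gap is -3.1 kcal/mol before the change and after, the same to the tenth.

Among 182 counted pairs that 134 reactions of the class form, by size, the median move is 0.3 kcal/mol for a barrier and 0.1 kcal/mol for a gap, and eight gaps of ten move by 0.2 kcal/mol or less; the order that is called in electronic energy, in 117 pairs, stands in the zero-point-corrected energy in 113, is turned round in none and is too close to call in 4; this pair is one of those counted.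

When a further pair of the class is taken up, the gap in electronic energy stands for the gap in the zero-point-corrected energy, give or take 0.2 kcal/mol in eight cases of ten; the barriers themselves move at least twice as far: 0.3 kcal/mol in the median against 0.1 kcal/mol; none of these numbers says how accurate the harmonic treatment is.

Worked on this pair: a move of 0.0 kcal/mol, within the allowance of 0.2 kcal/mol; and the order stands: the lower barrier is the (methoxycarbonyl)methyl member's in electronic energy and in the zero-point-corrected energy.

How often such an estimate holds was counted on some computed cases of the class; for further cases it may hold less often.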